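A: Take `Fc1cc(F)cc(-c2cc[n:5][c:2]([N:6]=[N+:1]=[N-:8])c2)c1>>Fc1cc(F)cc(-c2cc[n:5]3[n:8][n:1][n:6][c:2]3c2)c1`. C2 carries the azide group through N6, and N5, the ring nitrogen of the pyridine, is bonded directly to C2.

B: What else sits on that ring?

A: One substituent, a phenyl ring with two fluorines, both meta to the bond that joins the two rings. It stands on the ring carbon opposite N5, and one unsubstituted carbon separates it from C2. The other neighbour of N5 is an unsubstituted carbon as well.

B: So the aryl group is on none of the atoms that react?

A: Right, it stands two bonds from C2 and three bonds from N5. Its attachment is the same on both sides of the arrow.

B: Walk me along the azide chain. Which nitrogen is which?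

A: N6 is the inner one, bonded to C2. N1 is the central one and bears the formal plus charge. N8 is the terminal one and bears the formal minus charge.

B: And in the product?

A: N8 is bonded to N5. That is the one new bond, N5-N8, and no bond breaks. The product as drawn carries no formal charges.

B: What ring does that make?

A: The product has a five-membered ring of C2, N6, N1, N8 and N5, fused to the six-membered ring through C2 and N5. N5 has two ring bonds in the reactant and three in the product.

B: What of C2-N6 and N1-N8?

A: The reactant draws C2-N6 as a single bond and N1-N8 as a double bond, and in the product both lie in the new ring. Reactant and product are isomers, so one molecule closes on itself and nothing is lost or taken up.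

B: No structure was relaxed in a solvent: each number there rests on single points at the gas-phase geometries and is set against the gas phase; energies are electronic, at B3LYP-D3(BJ)/def2-SVP, the barrier counted from the minimum at the reactant end of the path; 0.5 kcal/mol or less counts as about the same.

A: The calculation gives this ring closure a barrier of 20.8 kcal/mol in the gas phase.

B: In the conductor-like model acetonitrile lowers the barrier by 1.5 kcal/mol and toluene lowers it by 0.8 kcal/mol.

A: In SMD acetonitrile lowers the barrier by 2.3 kcal/mol and toluene lowers it by 1.4 kcal/mol.

B: For acetonitrile SMD leaves the barrier 0.8 kcal/mol below the conductor-like model's, the larger of the two gaps between the models.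

A: The charges are IAO charges.

B: The labelled atoms are the ring nitrogen N5, its neighbour C2, and N6, N1 and N8 of the azide group; at them N5-N8 forms, while C2-N6 and N1-N8 change in bond order.

A: The labelled atoms bear 0.37 e less charge, whatever its sign, at the transition state than at the reactant end of the path.

B: Take 100 steps computed alike whose labelled atoms bear over 0.10 e less charge, signs aside, at the transition state: acetonitrile in the conductor-like model lowers the barrier in 30 of them, leaves it about the same in 35 and raises it in 35; this step is among the 30 with the lower barrier; in SMD acetonitrile lowers this step's barrier.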